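Start with the nitrone `C/[N+:5]([O-:9])=[CH:3]/C1CC1`. N5 carries a methyl group, the oxygen O9 and a double bond to C3; it bears the formal positive charge and O9 the formal negative one. C3, the carbon end of this unit, carries one hydrogen and a cyclopropyl group. The partner `FC(F)(F)[C:8]#[C:2]C(F)(F)F` is built around the triple bond C8-C2, and each of these two carbons bears one trifluoromethyl group, so the two ends of the alkyne carry the same substituent.

As drawn, from left to right, this step is a 1,3-dipolar cycloaddition of a nitrone to an alkyne.

The product `C[N:5]1[O:9][C:2](C(F)(F)F)=[C:8](C(F)(F)F)[C@@H:3]1C1CC1` shows what has to happen. C3 is now bonded to C8 and O9 to C2, so a five-membered ring closes through N5, O9, C2, C8 and C3. Three of these ring atoms come from the nitrone, C3, N5 and O9, and two from the alkyne, C8 and C2. Two bonds form, C3-C8 and O9-C2. C3-N5 drops to a single bond, and C8-C2 is drawn as a double bond in the ring. The methyl group stays on N5, the cyclopropyl group on C3, and one trifluoromethyl group each on C2 and C8.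

Which distances are there to watch? Those of the two pairs of atoms to be joined, C3 with C8 and O9 with C2. Throughout, unless something else is named, an energy here is an electronic energy at B3LYP-D3(BJ)/def2-SVP in the gas phase, and a barrier is counted from the complex of the two partners. Bond orders are Wiberg bond orders in the IAO basis and charges are IAO charges. Where do these pairs stand at the first point worth a look? 2% into the stretch of the path in which the bonds change, the electronic energy at B3LYP-D3(BJ)/def2-SVP in the gas phase stands at 2.8 kcal/mol above the complex of the two partners; C3-C8 is 2.84 Å long (bond order 0.05), O9-C2 is 2.38 Å long (0.10).

How high does the path climb from the complex to its transition state? The calculation finds a barrier of 7.3 kcal/mol in electronic energy above the complex of the two partners at B3LYP-D3(BJ)/def2-SVP in the gas phase. Beside it stands a barrier of 8.4 kcal/mol in electronic energy above the complex of the two partners at ωB97M-V/def2-TZVP//B3LYP-D3(BJ)/def2-SVP in the gas phase.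

Where along the stretch does this transition state stand? The transition state comes at 47% of the stretch of the path in which the bonds change. Judged by how far the bond changes have come, the transition state is early.

Is there an intermediate on the way, or one transition state between the two ends? The path runs in one stage.

And the two new bonds: do they change together, or one after the other? For each of them, look at the place on the path where its change stands at its midpoint. C3-C8 reaches half of its change at 63% of the stretch of the path in which the bonds change, and O9-C2 reaches half of its change at 61% of that stretch.

C3 and C8 are bonded in the drawn product, and so are O9 and C2. How do their distances and bond orders stand at the close of the stretch? 99% into the stretch of the path in which the bonds change, the electronic energy at B3LYP-D3(BJ)/def2-SVP in the gas phase stands at 30.5 kcal/mol below the complex of the two partners; C3-C8 is 1.60 Å long (bond order 0.92), O9-C2 is 1.39 Å long (1.04). At 99% of that stretch the path is not yet at its end: the energy there lies 16.3 kcal/mol above the minimum at the product end of the path. The step has a reaction energy in electronic energy between the minima at the two ends of the path at B3LYP-D3(BJ)/def2-SVP in the gas phase that comes to -46.8 kcal/mol.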